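`[N-:4]=[N+:8]=[O:3].O=C1C=CC(=O)N1C[CH:7]=[CH2:9]`

Which bonds have to be made and broken between O3, N8 and N4 in one molecule and C7 and C9 in the other? Read them off the reaction: `[N-:4]=[N+:8]=[O:3].O=C1C=CC(=O)N1C[CH:7]=[CH2:9]>>O=C1C=CC(=O)N1C[C@@H:7]1[N:4]=[N:8][O:3][CH2:9]1`. As drawn, from left to right, this step is a 1,3-dipolar cycloaddition of nitrous oxide to an alkene.

On the left you have nitrous oxide, a chain of three atoms: N4 at one end, N8 in the middle, O3 at the other end. As drawn, N4 bears the negative formal charge and N8 the positive one, and N8 has a double bond to each neighbour.

What is the other molecule? It has two parts. One is a ring of five atoms: a nitrogen flanked by two carbonyl carbons, which are linked through a carbon-carbon double bond. The other is the chain on that ring nitrogen: a methylene group, then C7, a carbon with one hydrogen, doubly bonded to C9, a methylene end.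

Which double bond reacts? The labels tell you: they stand on C7 and C9, and the double bond in the ring appears unchanged on the right of the arrow.

Now the bonds. O3-C9 forms, and N4-C7 forms. As drawn, nothing breaks outright. O3-N8 drops to a single bond, and C9-C7 drops to a single bond. Which atom joins which end of the alkene? Oxygen O3 joins the methylene end C9, and nitrogen N4 joins C7, the carbon that bears the chain. At the saddle point the reacting atoms O3, N8, N4, C7 and C9 form a ring of five atoms.

What do you get on the right? A new ring of five atoms, closed by the two new bonds. The formal charges on N4 and N8 are gone, O3 now has two single bonds, and C7 is a stereocentre as drawn, bearing a hydrogen, N4, C9 and the chain.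

In this class two molecules meet at the saddle point; level, geometries and harmonic frequencies: B3LYP-D3(BJ)/def2-SVP; ideal gases, 298.15 K, 1 atm each; barriers count from the separated molecules. Added here are the changes in zero-point energy and thermal enthalpy and the entropy term, which is minus the temperature times the change in entropy. The barrier goes from 23.5 kcal/mol in electronic energy to 35.7 kcal/mol in free energy: by +12.2 kcal/mol. By itself the entropy term is +11.9 kcal/mol: two molecules that moved freely are one unit at the saddle point, and that motion is now vibration. 76 reactions of the class are counted: their median correction is +12.0 kcal/mol, and four of five run from +11.7 kcal/mol to +12.3 kcal/mol; here it lies inside that range. Among these reactions a correction of +12.0 kcal/mol brought the electronic barrier to the one in free energy, within a margin of 0.3 kcal/mol, in at least four cases in five. 23.5 kcal/mol plus 12.0 kcal/mol makes 35.5 kcal/mol; computed: 35.7 kcal/mol; the gap, 0.2 kcal/mol, lies inside the margin.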